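`C/[N:1]=[CH:7]/[CH:8]=[C:6](/C=O)[CH3:2]>>C[NH:1]/[CH:7]=[CH:8]\[C:6](C=O)=[CH2:2]`

`C/[N:1]=[CH:7]/[CH:8]=[C:6](/[N+](=O)[O-])[CH3:2]>>C[NH:1]/[CH:7]=[CH:8]\[C:6]([N+](=O)[O-])=[CH2:2]`

The pair shown is made of two reactions of a single class: each time, from left to right as drawn, a [1,5] sigmatropic shift of hydrogen from a methyl group, cis to the imine carbon and facing the lone pair of nitrogen, to the nitrogen of a 1-azadiene, giving a dienamine.

The single change between the two structures is the group on C6: a formyl group in the formyl member, a nitro group in the nitro member. The left-hand side of each reaction is an azadiene: N1 is double-bonded to C7, C7 is single-bonded to C8, C8 is double-bonded to C6, and C6 carries the methyl carbon C2, which holds H2. The right-hand side is a dienamine, in which N1 bears the former H2 and C2 is a methylene end. In both members the H2-N1 bond is new and the H2-C2 bond is gone. On the right-hand side, C2-C6 and C8-C7 are double bonds, while C6-C8 and C7-N1 are single bonds. The varied group sits directly on C6, an atom whose bonds change, on both sides of each reaction.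

Right-hand side less left-hand side, taken between the reactant and the product, each at its lowest located minimum: that is either member's reaction energy; at neither level is a structure relaxed again: reactants and products stand as optimised at B3LYP-D3(BJ)/def2-SVP; the reaction energies compared are electronic ones, for the gas phase; lower means further towards the negative; at 1.0 kcal/mol or less apart, two reaction energies are too close to call.

At M06-2X/def2-TZVP the reaction energy of the formyl member is 1.9 kcal/mol and that of the nitro member 5.3 kcal/mol, so that the formyl member lies 3.4 kcal/mol lower.

For the reaction energy at ωB97M-V/def2-TZVP the calculation returns 2.8 kcal/mol for the formyl member and 6.3 kcal/mol for the nitro member: the formyl member is lower in reaction energy by 3.5 kcal/mol.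

Subtracting the formyl member's reaction energy from the nitro member's gives the energy of a formal exchange: the nitro member's reaction forwards, the formyl member's backwards.

Between M06-2X/def2-TZVP and ωB97M-V/def2-TZVP the shifts in reaction energy are +0.9 kcal/mol for the formyl member, +1.0 kcal/mol for the nitro member; the difference between the two changes by 0.1 kcal/mol, from +3.4 kcal/mol to +3.5 kcal/mol.

From 135 reactions of this class 163 pairs were formed and counted: 0.3 kcal/mol is the median size of a difference's change, 1.0 kcal/mol that of a reaction energy's shift; in eight pairs out of ten the change is 0.6 kcal/mol or less; a lower member can be named at M06-2X/def2-TZVP in 125 pairs: at ωB97M-V/def2-TZVP the same member is lower in 117, the other in none, and the call is too close in 8; this pair was itself counted for the class.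

In the case of one more pair from this class, estimate the difference at ωB97M-V/def2-TZVP by the one at M06-2X/def2-TZVP; eight times out of ten the two lie within 0.6 kcal/mol; in 117 of the 125 ranked pairs the lower member stays the same; a difference changes by 0.3 kcal/mol in the median, a reaction energy on its own shifts by 1.0 kcal/mol: at least twice as much; whether either level is right in itself, these counts do not say.

This pair's own difference changes by 0.1 kcal/mol between the two settings, within the rule's 0.6 kcal/mol; and the formyl member keeps the lower reaction energy from M06-2X/def2-TZVP to ωB97M-V/def2-TZVP.

How often such an estimate holds was counted on some computed cases of the class; for further cases it may hold less often.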